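What does the forecaster have on the board? It has the structures and the bonds that change, and it has no number from the calculation: no energy, no length, no bond order. So let us draw the step as it saw it: `COC[C:7](COC)=[S+:8][O-:6].C[C:9]#[CH:2]>>COC[C:7]1(COC)[S:8][O:6][C:9](C)=[CH:2]1`.

The step drawn here, read from left to right, is a 1,3-dipolar cycloaddition of a sulfine (a thiocarbonyl oxide) to an alkyne.

Partner A is `COC[C:7](COC)=[S+:8][O-:6]`, which bears O6, C7 and S8, and partner B is `[CH:2]#[C:9]C`, which bears C2 and C9.

Let us read the drawing slowly. On the left, C7 carries two methoxymethyl groups and a double bond to S8, and S8 carries O6, with a formal plus on sulfur and a formal minus on oxygen. In partner B, C2 bears the hydrogen and C9 bears the methyl group. Two bonds form, C7-C2 and O6-C9, and they close a ring of five atoms: C7, S8, O6, C9 and C2. C7-S8 drops to a single bond, and C2 and C9 end up joined by the ring double bond. The two methoxymethyl groups stay on C7, which becomes a ring carbon with four single bonds.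

Now the forecaster's line of thought. The forecaster reasoned that the two methoxymethyl groups would hinder the approach of the alkyne to C7, and that C7-C2 should therefore lag. It reasoned that the small oxygen end should find its natural partner in C9. The forecaster concluded that O6-C9 should be considerably more developed than C7-C2 at the saddle point. The forecaster thought of the alkyne as unactivated and of the sulfine as a rather poor dipole, and it expected a barrier to match. It pictured the saddle point at a central position along the path.

Now we open the calculation. It locates a saddle point with a single imaginary frequency of 403i cm-1, and the path has a single stage. We take the carbon-carbon contact now. The optimised structure has C7-C2 at 2.14 Å at the transition state; the forecast of 2.35 Å for C7-C2 came out 0.21 Å too long. Across the forming ring, the contact at oxygen comes in with O6-C9 at 2.29 Å, and the forecast of 2.05 Å for O6-C9 came out 0.24 Å too short. The path ends with C7-C2 at 1.51 Å at the product end of the path and O6-C9 at 1.36 Å.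

How far have the bonds come? We need a measure for that question. By bond order is meant the Wiberg bond order in the IAO basis, by charge the IAO charge, at B3LYP-D3(BJ)/def2-SVP. The two new contacts show a bond order of 0.37 for C7-C2 at the transition state and a bond order of 0.24 for O6-C9. The bonds of the starting framework stand at a bond order of 1.27 for C7-S8, a bond order of 2.47 for C2-C9 and a bond order of 1.15 for S8-O6. C7-C2 has covered 37% of the way to its product bond order, and O6-C9 has covered 22% of the way to its product bond order. The blind forecast that O6-C9 would be considerably more developed than C7-C2 does not hold: C7-C2 is ahead. On average the two forming bonds stand at 30% of their change in bond order. The blind forecast that the transition state would be central does not hold: the saddle point is early. Along the path C7-C2 changes before O6-C9. In the motion across the barrier top, of the stretching of the two forming bonds in the imaginary mode, C7-C2 makes up 59%.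

Which way does charge run between the partners? Partner B has given up 0.06 e of charge at the transition state, and partner A has taken up 0.06 e of charge at the transition state. Let us write two atoms on the board as well. For C9 we put -0.01 e on C9 at the reactant end of the path beside 0.07 e on C9 at the transition state. For C7 we put -0.23 e on C7 at the reactant end of the path beside -0.15 e on C7 at the transition state. The frontier orbitals belong here too. The gap from the HOMO of partner A to the LUMO of partner B at B3LYP-D3(BJ)/def2-SVP, 8.0 eV, is larger than the gap from the HOMO of partner B to the LUMO of partner A at B3LYP-D3(BJ)/def2-SVP, 5.2 eV.

That leaves the energies. Unless something else is named, an energy here is an electronic energy at ωB97M-V/def2-TZVP on geometries from B3LYP-D3(BJ)/def2-SVP in the gas phase, and a barrier is counted from the separated molecules. How much does it cost to bend the partners into shape, and what comes back from their contact? The 13.5 kcal/mol of electronic energy to distort partner A, the 9.0 kcal/mol of electronic energy to distort partner B and the electronic interaction energy of -13.2 kcal/mol between them add up to the barrier of 9.3 kcal/mol in electronic energy above the separated molecules at B3LYP-D3(BJ)/def2-SVP in the gas phase. The whole step, from one side of the arrow to the other, comes with a reaction energy of -55.7 kcal/mol in electronic energy between the separate, relaxed molecules of the two sides at ωB97M-V/def2-TZVP//B3LYP-D3(BJ)/def2-SVP in the gas phase. For the climb itself the calculation gives a barrier in electronic energy above the separated molecules at ωB97M-V/def2-TZVP//B3LYP-D3(BJ)/def2-SVP in the gas phase that comes to 19.7 kcal/mol. The blind forecast of 22.0 kcal/mol for the barrier in electronic energy above the separated molecules at ωB97M-V/def2-TZVP//B3LYP-D3(BJ)/def2-SVP in the gas phase came out 2.3 kcal/mol too high.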